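Exam question: follow the reaction below along its path, starting at the reactant end, and state where the transition state lies, how high the barrier is and what the reaction energy comes to.

The reaction as drawn is `C=C[N:7]=[N+:2]=[N-:9].COC(=O)C[C:1]#[C:4]C>>C=C[n:7]1[n:2][n:9][c:4](C)[c:1]1CC(=O)OC`.

At the reactant end stand two partners. The left one, `C=C[N:7]=[N+:2]=[N-:9]`, is an azide: a chain of three nitrogens, N7, N2 and N9, with a vinyl group on N7, a positive formal charge on N2 and a negative formal charge on N9. The right one, `C[C:4]#[C:1]CC(=O)OC`, has a carbon-carbon triple bond between C1 and C4. C4 carries a methyl group, and C1 carries a methylene group that leads on to the methyl ester group.

The step drawn here, read from left to right, is a 1,3-dipolar cycloaddition of an azide to an alkyne.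

Reading the two sides against each other, two bonds form: N7-C1 and N9-C4. The end nitrogen N9 goes to C4, the carbon with the methyl group, and N7, the nitrogen with the vinyl group, goes to C1, the carbon with the ester side chain. The drawn product has a five-membered ring of three nitrogens and two carbons. The vinyl group stays on a ring nitrogen, and the methyl group and the ester side chain stay on the two ring carbons. Atoms N2 and N9 stay joined, and so do C1 and C4, now as ring bonds.

The drawing leaves open the energies along the way. Energies are given in electronic energy at B3LYP-D3(BJ)/def2-SVP in the gas phase and a barrier is counted from the complex of the two partners, unless something else is named. Charges are IAO charges and bond orders are Wiberg bond orders in the IAO basis. The path has a single stage.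

The atoms to watch on the climb are N7 with C1 and N9 with C4. The point at 26% of the stretch of the path in which the bonds change has an electronic energy at B3LYP-D3(BJ)/def2-SVP in the gas phase of 21.0 kcal/mol above the complex of the two partners, with 2.29 Å for N7-C1 (bond order 0.21), 2.15 Å for N9-C4 (0.28).

Where does the transition state lie? 29% of the stretch of the path in which the bonds change lies before the transition state.

How high is the barrier? The calculation gives a 21.2 kcal/mol barrier above the complex of the two partners, in electronic energy at B3LYP-D3(BJ)/def2-SVP in the gas phase. Beside it stands a 25.9 kcal/mol barrier above the complex of the two partners, in electronic energy at ωB97M-V/def2-TZVP//B3LYP-D3(BJ)/def2-SVP in the gas phase.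

Is this transition state early or late? Early or late is judged here by the bond orders: on average the two forming bonds have come 23% of their way at the transition state (early under 40%, late over 60%), which makes it early; the place on the way, in per cent of the stretch, is a second measure.

Then the same four atoms, N7, C1, N9 and C4, are the ones to look at. The point at 98% of the stretch of the path in which the bonds change has an electronic energy at B3LYP-D3(BJ)/def2-SVP in the gas phase of 45.5 kcal/mol below the complex of the two partners, with 1.49 Å for N7-C1 (bond order 1.12), 1.39 Å for N9-C4 (1.25).

The path goes on beyond the point at 98% of that stretch: the energy there is still 18.0 kcal/mol above the minimum at the product end of the path. The step has a reaction energy of -63.5 kcal/mol between the minima at the two ends of the path, in electronic energy at B3LYP-D3(BJ)/def2-SVP in the gas phase.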